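`C[C@:1]1(c2ccc(F)cc2)[CH2:7][CH:2]=[N:9]1`

The reactant is a four-membered ring that holds three carbons and one nitrogen. C1 carries a methyl group and a para-fluorophenyl group, and within the ring it is bonded to C7 and to N9. C7 is a methylene carbon. C2 carries one hydrogen and is doubly bonded to N9, and N9 itself bears neither a hydrogen nor a substituent. The reaction as drawn is `C[C@:1]1(c2ccc(F)cc2)[CH2:7][CH:2]=[N:9]1>>C/[C:1](c1ccc(F)cc1)=[N:9]\[CH:2]=[CH2:7]`. The step drawn here, read from left to right, is a four-electron ring opening of a 1-azetine. The one bond drawn as breaking is C7-C1, and no new sigma bond appears between atoms that were apart in the ring. C7-C2 rises to a double bond, N9-C1 rises to a double bond, and C2-N9 drops to a single bond. The methyl group and the para-fluorophenyl group stay on C1. The product is therefore an open chain: C1 is doubly bonded to N9, N9 singly to C2, and C2 doubly to the methylene end C7. The only ring left in it is the fluorinated benzene ring.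

The drawing carries no energies and no bond orders, so these come from the calculation. The level is B3LYP-D3(BJ)/def2-SVP in the gas phase, the energies are given in electronic energy and a barrier is counted from the minimum at the reactant end of the path, unless something else is named. The bond orders are of Wiberg's kind, in the IAO basis and the charges are IAO charges. The bond to follow along the path is C7-C1. 6% into the stretch of the path in which the bonds change, the electronic energy at B3LYP-D3(BJ)/def2-SVP in the gas phase stands at 12.1 kcal/mol above the minimum at the reactant end of the path; C7-C1 is 1.77 Å long (bond order 0.89).

Where does the transition state lie on this stretch? The transition state lies at 47% of the stretch of the path in which the bonds change. How high does it stand? The calculation arrives at a barrier that comes to 30.1 kcal/mol above the minimum at the reactant end of the path, in electronic energy at B3LYP-D3(BJ)/def2-SVP in the gas phase. Beside it stands a barrier that comes to 34.9 kcal/mol above the minimum at the reactant end of the path, in electronic energy at ωB97M-V/def2-TZVP//B3LYP-D3(BJ)/def2-SVP in the gas phase. How far has C7-C1 come at the transition state? Early or late is judged here by the bond order: the breaking bond has come 49% of its way at the transition state (early under 40%, late over 60%), which makes it central; the place on the way, in per cent of the stretch, is a second measure. At which place on the stretch does C7-C1 reach the midpoint of its change? C7-C1 is half changed at 48% of the stretch of the path in which the bonds change. Along the path the bonds change in one stage.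

Then C7-C1 comes up once more. 74% into the stretch of the path in which the bonds change, the electronic energy at B3LYP-D3(BJ)/def2-SVP in the gas phase stands at 22.1 kcal/mol above the minimum at the reactant end of the path; C7-C1 is 2.37 Å long (bond order 0.21). The path goes on beyond the point at 74% of that stretch: the energy there is still 33.8 kcal/mol above the minimum at the product end of the path. The step has a reaction energy that comes to -11.7 kcal/mol between the minima at the two ends of the path, in electronic energy at B3LYP-D3(BJ)/def2-SVP in the gas phase.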